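How far does the barrier of this step depend on the level of theory?

The ring of atoms in which the bonds change has six members at the saddle point of this reaction: `Br[c:8]1[cH:1][cH:3]o[cH:4]1.c1ccc(/[CH:6]=[N:7]/c2ncco2)cc1>>Br[C:8]1=[CH:1][C@H:3]2O[C@@H:4]1[C@@H:6](c1ccccc1)[N:7]2c1ncco1`. Its atoms are C4, C8, C1 and C3 from one molecule, and C6 and N7 from the other. The step drawn here, read from left to right, is a hetero-Diels-Alder reaction of a diene with a heterodienophile.

Look at the two partners in turn. The diene `Br[c:8]1[cH:1][cH:3]o[cH:4]1` is a five-membered ring with one oxygen, which joins C3 and C4, and the bromine stands on C8. In the other molecule, C6 carries the phenyl group, N7 carries the oxazole ring, and a double bond joins C6 and N7. Two bonds form, C4-C6 and C3-N7. C6-N7 drops to a single bond. C4-C8 drops to a single bond, C1-C3 drops to a single bond, and C8-C1 rises to a double bond. The oxygen stays between C3 and C4 in the product.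

The saddle point and the minima on both sides were optimised at B3LYP-D3(BJ)/def2-SVP, the geometry's own level. Each other level here is a single point on those geometries. Two questions are open now. What does going to PBE0-D3(BJ)/def2-SVP do to the barrier, and what does going to ωB97X-D/def2-SVP do to it?

For the energies, the level is B3LYP-D3(BJ)/def2-SVP in the gas phase, the energies are given in electronic energy and a barrier is counted from the separated molecules, unless something else is named. Take the two levels one at a time. In electronic energy in the gas phase, the change from B3LYP-D3(BJ)/def2-SVP to PBE0-D3(BJ)/def2-SVP//B3LYP-D3(BJ)/def2-SVP lowers the barrier, counted from the separated molecules, by 3.9 kcal/mol. Now the second of them. In electronic energy in the gas phase, the change from B3LYP-D3(BJ)/def2-SVP to ωB97X-D/def2-SVP//B3LYP-D3(BJ)/def2-SVP moves the barrier, counted from the separated molecules, by 0.7 kcal/mol: the two values count as about the same.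

And the barriers themselves? Level after level on the same structures (the saddle point and the minima on both sides, from B3LYP-D3(BJ)/def2-SVP), the barrier in electronic energy above the separated molecules in the gas phase reads 22.1 kcal/mol at B3LYP-D3(BJ)/def2-SVP, 18.2 kcal/mol at PBE0-D3(BJ)/def2-SVP and 22.8 kcal/mol at ωB97X-D/def2-SVP.

Now turn to the two ends of the path, the separate reactants on one side and the product `BrC1=C[C@H]2O[C@@H]1[C@@H](c1ccccc1)N2c1ncco1` on the other. At the geometry's own level, the calculation places the step at a reaction energy of -0.6 kcal/mol in electronic energy between the separate, relaxed molecules of the two sides at B3LYP-D3(BJ)/def2-SVP in the gas phase. Next comes a reaction energy of -9.3 kcal/mol in electronic energy between the separate, relaxed molecules of the two sides at PBE0-D3(BJ)/def2-SVP//B3LYP-D3(BJ)/def2-SVP in the gas phase. The last entry in this row is a reaction energy of -7.8 kcal/mol in electronic energy between the separate, relaxed molecules of the two sides at ωB97X-D/def2-SVP//B3LYP-D3(BJ)/def2-SVP in the gas phase.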